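Before any number is trusted, what do the drawn structures say? The reactant `O/[CH:6]=[C:5](\O)[CH:9](O)[OH:8]` has a carbon-carbon double bond between C5 and C6. C6 bears a hydroxyl group and the hydrogen H6. C5 bears a hydroxyl group of its own and the carbon C9. C9 in turn holds one hydrogen and two hydroxyl groups, and one of these is O8 with the hydrogen H8.

What has to happen to reach `[O:8]=[CH:9]O`, `O[C:6]#[C:5]O` and `[H][H]`? Three bonds break: C6-H6 breaks, C9-C5 breaks and O8-H8 breaks. One bond forms: H8-H6 is the new bond of the hydrogen molecule. C9-O8 rises to a double bond in the acid that leaves. Between C5 and C6 the double bond of the reactant is drawn as a triple bond in the alkyne product. At the saddle point the reacting atoms form a ring of six atoms, which are H8, O8, C9, C5, C6 and H6.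

One molecule goes to three fragments in the same step. What does such a step cost, and how much does the answer depend on the level that is asked? The saddle point and the minima on both sides were optimised at B3LYP-D3(BJ)/def2-SVP; every other level is a single point on those structures. A convention is needed before any energy: energies are given in electronic energy at B3LYP-D3(BJ)/def2-SVP in the gas phase, unless something else is named, and a barrier is counted from the minimum at the reactant end of the path.

The sceptic's first question is how the barrier moves with the level, taken one level after another. What happens when the same step is evaluated a second time at the neighbouring level with the same basis set? In the calculation, set against B3LYP-D3(BJ)/def2-SVP, B3LYP/def2-SVP//B3LYP-D3(BJ)/def2-SVP moves the barrier, counted from the minimum at the reactant end of the path, by 0.6 kcal/mol, which counts as about the same, both in electronic energy in the gas phase. What happens on going to the next level, with another basis set? Here, set against B3LYP-D3(BJ)/def2-SVP, M06-2X/def2-TZVP//B3LYP-D3(BJ)/def2-SVP raises the barrier, counted from the minimum at the reactant end of the path, by 10.4 kcal/mol, both in electronic energy in the gas phase. And the last level of the set? For it, set against B3LYP-D3(BJ)/def2-SVP, ωB97M-V/def2-TZVP//B3LYP-D3(BJ)/def2-SVP raises the barrier, counted from the minimum at the reactant end of the path, by 10.5 kcal/mol, both in electronic energy in the gas phase.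

Now the heights themselves, in the same order of levels: keeping the structures of the saddle point and of the minima on both sides as B3LYP-D3(BJ)/def2-SVP gave them, the barrier in electronic energy above the minimum at the reactant end of the path in the gas phase is 96.7 kcal/mol at B3LYP-D3(BJ)/def2-SVP, 97.2 kcal/mol at B3LYP/def2-SVP, 107.1 kcal/mol at M06-2X/def2-TZVP and 107.1 kcal/mol at ωB97M-V/def2-TZVP.

What remains to be asked is where the path ends relative to its start. The geometry's own level yields a 57.2 kcal/mol reaction energy in electronic energy between the minima at the two ends of the path at B3LYP-D3(BJ)/def2-SVP in the gas phase. The second level returns a 56.2 kcal/mol reaction energy in electronic energy between the minima at the two ends of the path at B3LYP/def2-SVP//B3LYP-D3(BJ)/def2-SVP in the gas phase. The third comes to a 59.3 kcal/mol reaction energy in electronic energy between the minima at the two ends of the path at M06-2X/def2-TZVP//B3LYP-D3(BJ)/def2-SVP in the gas phase. The fourth finds a 61.7 kcal/mol reaction energy in electronic energy between the minima at the two ends of the path at ωB97M-V/def2-TZVP//B3LYP-D3(BJ)/def2-SVP in the gas phase.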